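`CC(C)(C)c1cc[c:6]([C:5](=[O:1])[NH:7][c:3]2cc3c(cc2CO)CCCCC3)[cH:4]c1`

Look first at what stands around the bond we care about: on C5 sit the carbonyl oxygen O1 and a benzene ring, C6 its first atom, with a tert-butyl group at the far end, and on N7 sit H7 and a second benzene ring, joined through C3, which carries a hydroxymethyl group on the neighbouring carbon and a fused saturated carbocycle at its far edge. Here is our molecule: `CC(C)(C)c1cc[c:6]([C:5](=[O:1])[NH:7][c:3]2cc3c(cc2CO)CCCCC3)[cH:4]c1`. We read the moving part as C5-N7, and we keep our eyes on O1, H7 and C3 as they go around it. The step is a turn about the carbon-nitrogen bond in an N-aryl amide. In the form it leaves H7 stands on the side of O1, and in the form it reaches C3 does. A neural network potential named OrbMol v2 gave the geometries and energies.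

The forecaster saw the structures, the kind of step and a remark on the starting form, and no number. It read H7 as lying beside O1, with the two aryl rings on one side of C5-N7, and it judged this the crowded, less favoured amide form, so it sent the step downhill toward the usual secondary amide arrangement. It reasoned that the end form relieved the face-to-face crowding of the rings and brought the hydroxymethyl group near O1, where its hydroxyl could donate a hydrogen bond, though H7 reaching the hydroxyl oxygen in the start form paid back part of that gain. For the barrier it began from the cost of breaking the overlap between the N7 lone pair and the carbonyl in a simple secondary amide, then cut that cost, because the aryl ring on N7 competed for the lone pair and the aryl on C5 also conjugated with the carbonyl. Starting from the upper form, with some ground-state strain from the ortho substituent, took the climb down further. At the transition state it pictured C5-N7 losing its double-bond character and N7 pyramidalising, with the bond growing longer.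

Now we put the calculation on the board. OrbMol v2 mimics ωB97M-V with def2-TZVPD. Which way do the groups on nitrogen travel? The torsion O1-C5-N7-H7 is about 10° in the form it leaves, 69° in the transition structure and about 175° in the form it reaches. The dihedral angle O1-C5-N7-C3 goes from about -160° through -60° at the transition state to about 0°. At the saddle point both groups on N7 lean toward O1, one on each face of the carbonyl plane. Just one of the two ways over the top was computed. How far does the axis stretch? C5-N7 runs from 1.37 Å through 1.44 Å in the transition structure to 1.37 Å. The guess of 1.44 Å for the axis at the transition state met the computed value. What does the nitrogen do at the top? The angle sum at N7 goes from 359° in the form it leaves to about 340° at the saddle and to 360° in the form it reaches. What happens around the carbonyl? C5-O1 passes from 1.22 Å through 1.20 Å at the transition state to 1.22 Å. At the saddle point C5-C6 stands at 1.49 Å; it is 1.50 Å in the form it leaves and 1.50 Å in the form it reaches. Do the rings stay still? C6-C5 turns as well on the way, and at the saddle point the twist about C6-C5 (zero when flat) comes to about 5°; it is about 40° in the form it leaves and about 15° in the form it reaches. A turn about N7-C3 comes with the motion. Last, we write down the energies. Gas-phase electronic energy is meant, counted from the starting form. We find a saddle point 11.1 kcal/mol above the start. The barrier belongs to a single initial conformer. The guess for the barrier, 13.5 kcal/mol, was 2.4 kcal/mol too high. From the far side we read a return barrier of 13.9 kcal/mol. The step ends 2.8 kcal/mol below its start. On end minus start the forecaster offered -4.0 kcal/mol, which is 1.2 kcal/mol too low.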